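`O=C1C[CH:8]=[CH:3][NH:4]1>>O=C1C[CH2:8][C-:3]=[NH+:4]1` is the first reaction of this case and `C/N=[C:9](C)\[C:10](N)=[N:6]\C>>C/N=[C:9](/C)[N:6](C)[C-:10]=[NH2+]` the second. They share no molecule and no atom label. Each is taken here as drawn, with one structure going in and one coming out.

The first reaction starts from `O=C1C[CH:8]=[CH:3][NH:4]1`. The molecule is a cyclic amide, a ring of five atoms. Going round from the carbonyl carbon one meets a methylene group, then C8, then C3, then N4, which is bonded back to the carbonyl carbon. C8 and C3 are joined by a double bond and each bears one hydrogen; the one on C3 is H3. N4 bears a hydrogen of its own. One bond forms and one breaks. C3-H3 breaks and C8-H3 forms: H3 passes from one carbon of the double bond to its neighbour. C8-C3 drops to a single bond, and C3-N4 rises to a double bond. The product is `O=C1C[CH2:8][C-:3]=[NH+:4]1`. In it C8 has become a methylene group. C3 is bare of hydrogen and carries a formal negative charge, and N4, still with its own hydrogen, carries a formal positive charge. The ring itself, the carbonyl group and the methylene group next to it are drawn alike on both sides. At the saddle point C8, C3 and H3 form a ring of three atoms, and N4 stands outside it.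

Each barrier is counted from the minimum at the reactant end of the path; all stand at ωB97M-V/def2-TZVP on geometries from B3LYP-D3(BJ)/def2-SVP in the gas phase. Temperature 298.15 K; zero-point and thermal terms from a frequency calculation at B3LYP-D3(BJ)/def2-SVP. For the first reaction, in kcal/mol: 59.6 in electronic energy, 56.7 with zero-point energy, 56.6 as an enthalpy, 56.8 as a free energy (harmonic, 1 atm), 56.8 as a free energy (low modes after Grimme, 1 M).

The second reaction starts from `C/N=[C:9](C)\[C:10](N)=[N:6]\C`, an open chain. Its middle is a single bond between C9 and C10. C9 bears a methyl group and a double bond to a nitrogen that carries a methyl group of its own. C10 bears an amino group and a double bond to N6, which also carries a methyl group. Two carbon-nitrogen double bonds thus stand side by side in the chain. Here too one bond forms and one breaks. C10-C9 breaks and C9-N6 forms: C9, with its methyl group and its imine nitrogen, passes from C10 to the neighbouring N6. C10-N6 drops to a single bond. The product is `C/N=[C:9](/C)[N:6](C)[C-:10]=[NH2+]`. In it N6 has three single bonds, to its methyl group, to C9 and to C10. C10 keeps two neighbours and carries a formal negative charge. Its bond to the amino nitrogen is drawn double, with the formal positive charge on that nitrogen. Every hydrogen atom stays on the atom that held it: nine on the three methyl groups and two on the amino nitrogen. At the saddle point the reacting atoms C9, C10 and N6 form a ring of three atoms.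

From electronic energy to free energy, the second reaction's barrier in kcal/mol reads 58.8 (electronic energy), 57.4 (zero-point energy added), 57.1 (enthalpy), 58.2 (free energy, harmonic, 1 atm), 57.8 (free energy, low modes after Grimme, 1 M). Moving the standard state from 1 atm to 1 M leaves both free-energy barriers as they are: in each reaction one species goes in and one saddle point comes out. Apart from the standard state, the last step moves the first reaction's barrier by about 0.0 and the second's by about -0.3 kcal/mol: the low modes' treatment after Grimme.

Read off the drawings, the two cases have a common outline. In each a group moves from one atom to the atom next to it, across a bond drawn double at the start and single at the end. In each the atom left behind is a carbon with a formal negative charge, drawn double to a nitrogen with a formal positive charge. In each three atoms form a ring at the saddle point. The two part in much else. One molecule is a ring and the other a chain. One has a carbonyl group and the other has none. The moving group is a single hydrogen atom in the ring compound, and in the chain it is a carbon with a methyl group and an imine nitrogen on it. The hydrogen arrives at a carbon, the migrating carbon at a nitrogen. The positively charged nitrogen holds one hydrogen in the ring product and two in the chain product. On the moving atom and on the count of molecules, one or more of the bonds that form or break in the first reaction end at a hydrogen atom, in the second reaction none does; both start from one molecule and end as one.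

For the hydrogen shift in the ring and the carbon shift in the chain, the calculation finds that in electronic energy and in free energy (low modes after Grimme, 1 M) alike the two barriers lie within 1.0 kcal/mol of each other. H3 is among the moving atoms of the ring, and every hydrogen of the chain keeps its place; computed, with zero-point energy the first reaction's barrier changes by -2.9 and the second reaction's by -1.4 kcal/mol: the lower step, by 1.5 kcal/mol, is the first reaction's. Counted off the drawings, the ring compound has five bonds to hydrogen and the chain eleven, and C3-H3 is the one that breaks; in the computed spectra above 2,500 cm-1 the first reaction has five modes in the reactant and four at the saddle point, the second eleven and eleven; in both the first count equals the number of bonds to hydrogen atoms; in the first reaction one bond to hydrogen breaks, C3-H3, and one such mode is missing at the saddle point; in the second reaction none breaks and none is missing. In the calculation, with the hydrogen shift and the carbon shift each taken apart by kind of motion, the first reaction's zero-point step has -4.7 from the modes above 2,500 cm-1 and +1.8 kcal/mol from all other modes together, the second's -0.1 and -1.3 kcal/mol: the part of the modes above 2,500 cm-1 is the lower in the first reaction, by 4.6 kcal/mol. The present pair puts a hydrogen shift beside a carbon shift, and here the zero-point step is the lower where a hydrogen is among the atoms whose bonds form or break, as in 79 of 100 pairs of this kind. In the first reaction the bond to hydrogen that is being broken has lost its stiff stretch at the saddle point: that motion has become the way over the barrier; half a quantum of a stretch near 3,000 cm-1, some 4 kcal/mol, is no longer there to be paid. The passage of H3 from C3 to C8 can be placed by the calculations: among the 830 reactions from one molecule, where a hydrogen goes from carbon to carbon, the zero-point step has a median of -3.7 and its first and last tenth at -5.2 and -2.7 kcal/mol: the first reaction's, -2.9 kcal/mol, lies between these two tenths. Likewise for the passage of C9 from C10 to N6 through its ring of three atoms, the second reaction's zero-point step, -1.4 kcal/mol, lies between the first and the last tenth of the 665 reactions from one molecule with no hydrogen among the atoms whose bonds form or break, whose changing bonds close a ring of three: median -1.8, first and last tenth -2.6 and -1.0 kcal/mol.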